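The forecaster in this case had the drawn structures, the bonds that change, the level and the medium. It had no number of the calculation: no energy, no length, no bond order. The step as drawn is `COC(OC)[C:2]1=[C:4](C(F)(F)F)[N:8](C)[C:3](=[O:5])[C:7]1=O>>COC(OC)[C:2](/[C:4](C(F)(F)F)=[N:8]/C)=[C:7]=O.[C-:3]#[O+:5]`. As drawn, from left to right, this step is a loss of carbon monoxide from a pyrrole-2,3-dione to an imidoylketene.

The structures can be read directly. The ring is five-membered and holds C2, C4, N8, C3 and C7. C3 bears O5 as a carbonyl group and stands between N8 and C7. C7 is also a carbonyl carbon, and its other ring neighbour is C2. C2 carries the dimethoxymethyl group, C4 carries the trifluoromethyl group, and N8 carries a methyl group. C2 and C4 are joined by a double bond. Two bonds break, N8-C3 and C3-C7, so C3 leaves with O5 as carbon monoxide. No new bond forms between separate atoms as drawn. N8-C4 rises to a double bond, C7-C2 rises to a double bond in the ketene, C3-O5 rises to a triple bond, and C2-C4 drops to a single bond.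

The forecaster reasoned that C3-C7 would be weakened by the repulsion between two adjacent carbonyl carbons. It expected that bond to give way readily at the transition state. N8-C3 was thought to resist stretching because the nitrogen lone pair should give it partial double-bond character. The forecaster expected that bond to stay closer to its starting length. The forecaster reasoned that losing a stable small molecule should help the step, and that cleaving the amide bond should cost real energy. The forecaster pictured a transition state midway between reactant and product.

For the energies that come next, the level is ωB97M-V/def2-TZVP//B3LYP-D3(BJ)/def2-SVP in the gas phase and the energies are given in electronic energy, unless something else is named; a barrier is counted from the minimum at the reactant end of the path. The energetic balance of the step is a reaction energy of 25.3 kcal/mol in electronic energy between the minima at the two ends of the path at ωB97M-V/def2-TZVP//B3LYP-D3(BJ)/def2-SVP in the gas phase. The climb to the saddle point comes out as a 45.1 kcal/mol barrier in electronic energy above the minimum at the reactant end of the path at ωB97M-V/def2-TZVP//B3LYP-D3(BJ)/def2-SVP in the gas phase. The blind forecast of 36.0 kcal/mol for the barrier in electronic energy above the minimum at the reactant end of the path at ωB97M-V/def2-TZVP//B3LYP-D3(BJ)/def2-SVP in the gas phase came out 9.1 kcal/mol too low.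

The geometry comes next. The optimised structures have an N8-C3 distance of 1.39 Å at the reactant end of the path and an N8-C3 distance of 2.08 Å at the transition state. The forecast of 1.62 Å for N8-C3 came out 0.46 Å too short. The other breaking bond goes from a C3-C7 distance of 1.56 Å at the reactant end of the path to a C3-C7 distance of 2.25 Å at the transition state. The forecast of 2.15 Å for C3-C7 came out 0.10 Å too short, which counts as a hit.

Lengths alone leave the bonding open. For that question, the charges are IAO charges and the bond orders are of Wiberg's kind, in the IAO basis, at B3LYP-D3(BJ)/def2-SVP. The saddle point has an N8-C3 bond order of 0.32 at the transition state and a C3-C7 bond order of 0.25. Put side by side, the bond order of N8-C3 at the transition state, 0.32, is larger than that of C3-C7, 0.25. The same structure carries an N8-C4 bond order of 1.70 at the transition state and a C7-C2 bond order of 1.44, and it also has a C2-C4 bond order of 1.16. The leaving fragment shows a C3-O5 bond order of 2.32.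

The charges can be followed atom by atom. The calculation places 0.38 e on C3 at the reactant end of the path and 0.18 e on C3 at the transition state. Its ring neighbours show 0.31 e on C7 at the reactant end of the path and 0.45 e on C7 at the transition state, along with -0.16 e on N8 at the reactant end of the path and -0.21 e on N8 at the transition state.

What remains is the place of the saddle point on the path. Along the path the bonds change in one stage. In the computed structure, N8-C3 has made 72% of its change in bond order at the transition state, and C3-C7 has made 71% of its change in bond order. As to the position on that path, the blind forecast that the transition state would be central does not hold: the transition state is late.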